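`Fc1ccc([C:6]#[N+:5][CH2-:3])cc1.Fc1ccc([C:7]#[CH:8])cc1`

Every member of this series starts from the same molecule, `Fc1ccc([C:6]#[N+:5][CH2-:3])cc1`. In it C6 carries a 4-fluorophenyl ring and is triply bonded to N5, while N5 holds the methylene end C3. As drawn, N5 bears the positive formal charge and C3 the negative one. The other reactant is always a terminal alkyne, in which C8 carries a hydrogen and C7 carries the group that varies. The labels C3, N5, C6, C7 and C8 name the same atoms in all six members.

With two 4-fluorophenyl groups the reaction is drawn as `Fc1ccc([C:6]#[N+:5][CH2-:3])cc1.Fc1ccc([C:7]#[CH:8])cc1>>Fc1ccc([C:6]2=[N:5][CH2:3][C:7](c3ccc(F)cc3)=[CH:8]2)cc1`. Two new bonds are marked, C6-C8 and C3-C7. The product `Fc1ccc(C2=CC(c3ccc(F)cc3)=NC2)cc1` contains a five-membered ring with one carbon-nitrogen double bond and one carbon-carbon double bond.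

The change from member to member thus sits directly on a reacting atom. Four of the groups are rings attached through a ring carbon: 4-fluorophenyl, 3-pyridyl, 2-thienyl and 2-pyridyl. In the 4-fluorophenyl group the fluorine stands opposite the attachment carbon. In the 3-pyridyl group, `[CH:8]#[C:7]c1cccnc1`, one carbon separates the ring nitrogen from the attachment carbon. In the 2-thienyl group, `[CH:8]#[C:7]c1cccs1`, the sulfur is bonded directly to the attachment carbon, and the nitrogen of the 2-pyridyl group, `[CH:8]#[C:7]c1ccccn1`, occupies the same place. The two remaining groups contain no ring. The alkyne `[CH:8]#[C:7]C(C)C` has C7 bonded to a saturated carbon with two methyl groups, which is the isopropyl group. The alkyne `[CH:8]#[C:7]B(OC)OC` has C7 bonded to boron, and that boron carries two methoxy groups, which make up the dimethoxyboryl group.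

The structures leave open how high each barrier stands. The forecaster reasoned that the barrier would depend on the lowering of the accepting orbital of the alkyne, on conjugation over the new bonds and on the room taken by the group at C7. It expected the lowest barrier from the 2-pyridyl group, an electron-deficient ring with its nitrogen beside the attachment point. The dimethoxyboryl group should come next, with an empty boron orbital in conjugation with the triple bond. The forecaster thought that the methoxy oxygens would blunt this effect without removing it. The 3-pyridyl group should sit just behind, with its nitrogen set back from the reacting carbon. The forecaster judged that the 2-thienyl and 4-fluorophenyl groups would act as ordinary conjugating aryl groups and that the thienyl ring would delocalize the developing character at C7 somewhat better. The forecaster expected the highest barrier from the isopropyl group, which would donate electrons, offer no conjugation and add branching directly at C7.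

For what follows, here the level is ωB97M-V/def2-TZVP//B3LYP-D3(BJ)/def2-SVP in the gas phase, energies are told in electronic energy and a barrier is measured from the separated molecules, save where something else is named.

The blind forecast that the barriers would rise in the order the 2-pyridyl member, the dimethoxyboryl member, the 3-pyridyl member, the 2-thienyl member, the 4-fluorophenyl member and the isopropyl member does not hold: in rising order of the barrier in electronic energy above the separated molecules at ωB97M-V/def2-TZVP//B3LYP-D3(BJ)/def2-SVP in the gas phase: the dimethoxyboryl member, 3.4 kcal/mol; the 2-pyridyl member, 5.9 kcal/mol; the 3-pyridyl member, 8.0 kcal/mol, and the 4-fluorophenyl member, 8.7 kcal/mol, and the 2-thienyl member, 8.8 kcal/mol, about the same; the isopropyl member, 10.0 kcal/mol. The spread comes to a range of 6.6 kcal/mol between the lowest and the highest value of the barrier in electronic energy above the separated molecules at ωB97M-V/def2-TZVP//B3LYP-D3(BJ)/def2-SVP in the gas phase in the series.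

Now the reaction energies. In rising order of the reaction energy in electronic energy between the separate, relaxed molecules of the two sides at ωB97M-V/def2-TZVP//B3LYP-D3(BJ)/def2-SVP in the gas phase: the 2-pyridyl member, -100.1 kcal/mol; the 2-thienyl member, -98.1 kcal/mol; the 3-pyridyl member, -96.8 kcal/mol, and the 4-fluorophenyl member, -96.7 kcal/mol, and the isopropyl member, -96.1 kcal/mol, about the same; the dimethoxyboryl member, -91.5 kcal/mol.

Does the reaction energy go along with the barrier here?

Among the six members, in five of the ten pairs that differ in both, the lower barrier in electronic energy above the separated molecules at ωB97M-V/def2-TZVP//B3LYP-D3(BJ)/def2-SVP in the gas phase goes with the lower reaction energy between the separate, relaxed molecules of the two sides, in the other five with the higher: the two do not go one way together; in two further pairs the barrier differs though the reaction energy does not.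

The transition states come next. For this part of the discussion, bond orders are Wiberg bond orders in the IAO basis and charges are IAO charges, at B3LYP-D3(BJ)/def2-SVP. The calculation gives one statement for the whole series: the transition state is early in all six members.

The bond that forms at the varied carbon can be taken member by member. C3-C7 stands at 12% of its change in bond order at the transition state of the dimethoxyboryl member, and C3-C7 stands at 14% of its change in bond order at the transition state of the 2-pyridyl member. Next, C3-C7 stands at 15% of its change in bond order at the transition state of the 3-pyridyl member, and C3-C7 stands at 16% of its change in bond order at the transition state of the 4-fluorophenyl member. The remaining two are these: C3-C7 stands at 16% of its change in bond order at the transition state of the 2-thienyl member, and C3-C7 stands at 20% of its change in bond order at the transition state of the isopropyl member.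

The other new bond can be read at two of the members. Here C6-C8 stands at 21% of its change in bond order at the transition state of the dimethoxyboryl member, and C6-C8 stands at 18% of its change in bond order at the transition state of the isopropyl member. For that second member the calculation adds that C3-C7 and C6-C8 are about equally far along at the transition state of the isopropyl member.

The atoms of the former triple bond remain, and the charge is the quantity to ask about there. At the carbon that bears the varied group, in rising order of the charge on C7 at the transition state: the dimethoxyboryl member, -0.19 e; the 2-thienyl member, -0.08 e, and the 2-pyridyl member, -0.07 e, and the 3-pyridyl member, -0.07 e, and the 4-fluorophenyl member, -0.07 e, and the isopropyl member, -0.07 e, about the same. At its neighbour, the carbon that bears hydrogen, in rising order of the charge on C8 at the transition state: the isopropyl member, -0.25 e; the 4-fluorophenyl member, -0.22 e, and the 2-pyridyl member, -0.21 e, and the 2-thienyl member, -0.21 e, and the 3-pyridyl member, -0.21 e, and the dimethoxyboryl member, -0.20 e, about the same.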